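`O=C(C(F)(F)F)[C:7]#[N+:9][S-:6].c1coc([CH:1]=[O:5])n1`

A trifluoroacetyl group sits on C7 of the nitrile sulfide `O=C(C(F)(F)F)[C:7]#[N+:9][S-:6]`, and an oxazole ring, joined through the carbon between its oxygen and its nitrogen, sits on C1 of the aldehyde `c1coc([CH:1]=[O:5])n1`, where C1 is the carbonyl carbon and O5 the carbonyl oxygen. The two partners add to give `O=C(C(F)(F)F)[C:7]1=[N:9][S:6][O:5][C@@H:1]1c1ncco1`. The step drawn here, read from left to right, is a 1,3-dipolar cycloaddition of a nitrile sulfide to a carbonyl group. This way round is one of two ways in which these two partners could add; calculation alone does not settle which way such partners take in an experiment. The nitrile sulfide has a chain of three reacting atoms, C7, N9 and S6, with a triple bond between C7 and N9, a formal positive charge on N9 and a formal negative charge on S6. In the aldehyde the reacting unit is the double bond C1-O5. The product is a single molecule with a new five-membered ring. C7-C1 forms between the carbon end of the chain and the aldehyde carbon. S6-O5 forms between the sulfur end of the chain and the carbonyl oxygen. C1-O5 drops to a single bond. C7-N9 is drawn as a double bond in the product, and N9 and S6 carry formal charges on the reactant side alone. The new bond C7-C1 places the trifluoroacetyl group and the oxazole ring on neighbouring ring atoms. C1 carries four different groups in the product, and the drawing fixes one configuration at this stereocentre. Geometries, harmonic frequencies and energies are all computed at B3LYP-D3(BJ)/def2-SVP in the gas phase; in this class two molecules become one; both reaction energies are differences between the separate, relaxed molecules of the two sides, product side less reactant side. In electronic energy the reaction energy is -20.3 kcal/mol, with zero-point energy -17.4 kcal/mol: this step's correction comes to +2.9 kcal/mol. Every vibration keeps some energy even at absolute zero, its zero-point energy; one molecule made from two has more vibrations than the two had together. Taking every class together, over 22,029 computed steps in which two molecules become one, none larger than 28 non-hydrogen atoms, the middle one of the corrections is +4.5 kcal/mol; four in five stay between +3.4 kcal/mol and +5.6 kcal/mol; for a step whose class is not counted, that gives: electronic reaction energy plus 4.5 kcal/mol, margin 1.1 kcal/mol. That margin comes from the classes counted, most of them cycloadditions, and holds less often outside them. For the 63 steps counted in this class alone the correction has a median of +3.7 kcal/mol and spans +3.1 kcal/mol to +4.6 kcal/mol in four cases of five; this step lies under that range. To estimate the reaction energy with zero-point energy of a further step of this class, add 3.7 kcal/mol to its electronic reaction energy and allow 0.9 kcal/mol, that range's farthest reach from its median; what the margin covers is the correction's spread, not the error of a reaction energy. On this step the coarser rule gives -15.8 kcal/mol against -17.4 kcal/mol computed: 1.6 kcal/mol apart, outside the coarser rule's margin of 1.1 kcal/mol. The class's rule on this step: -20.3 kcal/mol plus 3.7 kcal/mol gives -16.6 kcal/mol, 0.8 kcal/mol from the computed -17.4 kcal/mol, inside the class's margin of 0.9 kcal/mol; of the two the class's rule lands nearer; a step beyond the end of the class's range that lies nearer the median can still lie inside the class's margin, which is that range's longer side. For steps much like this one the more reliable ωB97M-V/def2-TZVP puts the electronic reaction energy about 13 kcal/mol lower than B3LYP-D3(BJ)/def2-SVP does, which would make it about -33 kcal/mol for this step.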